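`[cH:11]1[cH:5][n:7][n:4][cH:6][n:9]1.C[C:2](C=O)=[CH2:8]>>C[C@@:2]1(C=O)[C@H:5]2[CH:11]=[N:9][C@H:6]([N:4]=[N:7]2)[CH2:8]1`

`[cH:11]1[cH:5][n:7][n:4][cH:6][n:9]1.C[C:2](CO)=[CH2:8]>>C[C@@:2]1(CO)[C@H:5]2[CH:11]=[N:9][C@H:6]([N:4]=[N:7]2)[CH2:8]1`

Each of the two reactions drawn here, read from left to right, is a Diels-Alder reaction of an azine with an alkene or allene.

One change between the two structures: the formyl member has a formyl group where the hydroxymethyl member has a hydroxymethyl group. The azine is the same molecule in both members, a triazine with no substituents: a six-membered ring running C5, N7, N4, C6, N9, C11, so three carbons and three nitrogens, with N7 and N4 as neighbours. The alkene partner has its double bond at C2-C8. C8 is a bare methylene end. C2 carries a methyl group and the varied group, so the varied group sits directly on a reacting atom, one that gains a bond. For both members, two bonds form, C5-C2 and C6-C8, and no bond breaks. C5 and C6 have two ring atoms between them on either side, and the C2-C8 unit bridges them. C2-C8 drops to a single bond. N7-N4 and C11-N9 each rise to a double bond; C5-N7, N4-C6, C11-C5 and C6-N9 each drop to a single bond. Each product is bicyclic: three two-atom bridges, C2-C8, N7-N4 and C11-N9, link C5 and C6, and C2 ends up a quaternary carbon.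

For either member a barrier is the height above the separated molecules; both kinds of energy are asked on one set of geometries, optimised at B3LYP-D3(BJ)/def2-SVP, with the harmonic frequencies from there; no lower barrier is named where the two lie within 1.0 kcal/mol; every barrier below is computed at B3LYP-D3(BJ)/def2-SVP in the gas phase; a zero-point-corrected energy holds the electronic energy and the zero-point energy of the harmonic vibrations.

The barriers in electronic energy are 16.5 kcal/mol for the formyl member and 13.4 kcal/mol for the hydroxymethyl member: the two lie 3.1 kcal/mol apart, and the hydroxymethyl member has the lower barrier.

In the zero-point-corrected energy, the formyl member has a barrier of 18.1 kcal/mol and the hydroxymethyl member one of 15.6 kcal/mol; between the two lies a gap of 2.5 kcal/mol, the hydroxymethyl member being the lower.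

With the change of the kind of energy the formyl member's barrier moves by +1.6 kcal/mol and the hydroxymethyl member's by +2.2 kcal/mol: the gap (the hydroxymethyl member's barrier less the formyl member's) goes from -3.1 kcal/mol to -2.5 kcal/mol and so moves by 0.6 kcal/mol.

Over 406 counted pairs, made of 314 reactions of this class, a barrier's move has a median size of 1.7 kcal/mol, a gap's move one of 0.2 kcal/mol, and eight of ten gaps move by no more than 0.4 kcal/mol; the order that is called in electronic energy, in 254 pairs, stands in the zero-point-corrected energy in 242, is turned round in none and is too close to call in 12; the count holds this pair too.

When a further pair of the class is taken up, the estimate of the gap in the zero-point-corrected energy is the gap in electronic energy, to within 0.4 kcal/mol in eight cases of ten; a single barrier is another matter: its median move, 1.7 kcal/mol, is at least twice the gap's, 0.2 kcal/mol; how true the harmonic treatment is lies outside these numbers.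

The gap of this pair moves by 0.6 kcal/mol, which lies beyond the 0.4 kcal/mol of eight in ten; the order of the two holds, with the hydroxymethyl member the lower in electronic energy as in the zero-point-corrected energy.

How often such an estimate holds was counted on some computed cases of the class; for further cases it may hold less often.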